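Notes to self on this one. The reactant `CCCC1=CC(=O)C(=O)O1` is a five-membered ring with one oxygen in it. With labels it is `CCC[C:6]1=[CH:8][C:5](=[O:3])[C:2](=[O:4])[O:10]1`. C6 carries the propyl group, is bonded to ring oxygen O10 and has a double bond to C8. C5 carries the ketone oxygen O3. C2 carries the carbonyl oxygen O4 and is bonded to both C5 and O10, so C2 is the atom with a bond to each side of the ring.

The reaction as a whole is `CCC[C:6]1=[CH:8][C:5](=[O:3])[C:2](=[O:4])[O:10]1>>CCC[C:6]([CH:8]=[C:5]=[O:3])=[O:10].[C-:2]#[O+:4]`. O10-C2 breaks and C2-C5 breaks. C2 leaves with O4 as carbon monoxide, `[C-]#[O+]`, and the open chain `CCC[C:6](=[O:10])[CH:8]=[C:5]=[O:3]` stays behind. In that chain, O10-C6 rises to a double bond, C5-C8 rises to a double bond, and C8-C6 drops to a single bond; in the carbon monoxide, C2-O4 rises to a triple bond.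

How high is the saddle point of this step? And how does that number move with the kind of energy, the level and the medium?

First the convention for these notes: energies are given in electronic energy at ωB97M-V/def2-TZVP//B3LYP-D3(BJ)/def2-SVP in the gas phase, unless something else is named, and a barrier is counted from the reactant at its lowest located minimum. The calculation gives the step a barrier of 28.2 kcal/mol in electronic energy above the reactant at its lowest located minimum at ωB97M-V/def2-TZVP//B3LYP-D3(BJ)/def2-SVP in the gas phase.

Now the kinds of energy, one at a time. With the zero-point term included, the step has a barrier of 25.6 kcal/mol in electronic energy with zero-point energy above the reactant at its lowest located minimum at ωB97M-V/def2-TZVP//B3LYP-D3(BJ)/def2-SVP in the gas phase. Enthalpy is next, with a barrier of 26.3 kcal/mol in enthalpy above the reactant at its lowest located minimum at ωB97M-V/def2-TZVP//B3LYP-D3(BJ)/def2-SVP in the gas phase. Free energy comes out as a barrier of 24.2 kcal/mol in free energy (harmonic, 1 atm) above the reactant at its lowest located minimum at ωB97M-V/def2-TZVP//B3LYP-D3(BJ)/def2-SVP in the gas phase. With the low modes treated after Grimme, the step has a barrier of 24.8 kcal/mol in free energy (low modes after Grimme, 1 atm) above the reactant at its lowest located minimum at ωB97M-V/def2-TZVP//B3LYP-D3(BJ)/def2-SVP in the gas phase.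

A standard state is the reference condition at which a free energy is quoted: a fixed pressure for a gas, a fixed concentration for a dissolved species. On the concentration standard, the step has a barrier of 24.2 kcal/mol in free energy (harmonic, 1 M) above the reactant at its lowest located minimum at ωB97M-V/def2-TZVP//B3LYP-D3(BJ)/def2-SVP in the gas phase. The Grimme treatment on that standard gives a barrier of 24.8 kcal/mol in free energy (low modes after Grimme, 1 M) above the reactant at its lowest located minimum at ωB97M-V/def2-TZVP//B3LYP-D3(BJ)/def2-SVP in the gas phase.

Next, keep the geometries and change the level: the barrier in electronic energy above the reactant at its lowest located minimum in the gas phase, always with the saddle point and the minima on both sides as optimised at B3LYP-D3(BJ)/def2-SVP, comes to 27.4 kcal/mol at B3LYP-D3(BJ)/def2-SVP, 26.0 kcal/mol at B3LYP-D3(BJ)/6-31G(d), 34.0 kcal/mol at PBE0-D3(BJ)/def2-SVP, 31.8 kcal/mol at PBE0-D3(BJ)/def2-TZVP and 28.2 kcal/mol at ωB97M-V/def2-TZVP. Taken one at a time, set against B3LYP-D3(BJ)/def2-SVP, B3LYP-D3(BJ)/6-31G(d)//B3LYP-D3(BJ)/def2-SVP lowers the barrier, counted from the reactant at its lowest located minimum, by 1.4 kcal/mol, both in electronic energy in the gas phase. Next, set against B3LYP-D3(BJ)/def2-SVP, PBE0-D3(BJ)/def2-SVP//B3LYP-D3(BJ)/def2-SVP raises the barrier, counted from the reactant at its lowest located minimum, by 6.7 kcal/mol, both in electronic energy in the gas phase, and set against B3LYP-D3(BJ)/def2-SVP, PBE0-D3(BJ)/def2-TZVP//B3LYP-D3(BJ)/def2-SVP raises the barrier, counted from the reactant at its lowest located minimum, by 4.4 kcal/mol, both in electronic energy in the gas phase.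

Last, the medium: going from the gas phase to a conductor-like polarizable continuum model of acetonitrile at B3LYP-D3(BJ)/def2-SVP, in electronic energy, raises the barrier, counted from the reactant at its lowest located minimum, by 3.6 kcal/mol, and going from the gas phase to the SMD (solvation model based on density) continuum model of acetonitrile at B3LYP-D3(BJ)/def2-SVP, in electronic energy, raises the barrier, counted from the reactant at its lowest located minimum, by 4.9 kcal/mol. For the other solvent, going from the gas phase to a conductor-like polarizable continuum model of toluene at B3LYP-D3(BJ)/def2-SVP, in electronic energy, raises the barrier, counted from the reactant at its lowest located minimum, by 2.0 kcal/mol, and going from the gas phase to the SMD (solvation model based on density) continuum model of toluene at B3LYP-D3(BJ)/def2-SVP, in electronic energy, raises the barrier, counted from the reactant at its lowest located minimum, by 3.1 kcal/mol.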